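How high a barrier stands between this aryl radical and its ring closure? The reaction as drawn is `C(=O)(C)N(C[CH:8]=[CH2:5])c1c(OCc2ccccc2)cc(C(NCCCO)=O)c[c:1]1>>c1c(OCc2ccccc2)c2[c:1]([C@H:8](CN2C(=O)C)[CH2:5])cc1C(NCCCO)=O`.

The drawing shows a five-membered ring closure by an aryl radical onto an allyl group.

Start with the left side. C1 is the ring carbon that carries the unpaired electron, and it bears no hydrogen. Its neighbour in the benzene ring carries the nitrogen. That nitrogen holds an acetyl group and the allyl chain, whose methylene group is joined to C8, and C8 is double-bonded to the terminal carbon C5. The benzyloxy group stands on the other side of the nitrogen-bearing carbon, and further round the ring lies the amide with its hydroxypropyl chain.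

Now the right side. C8-C1 is a new bond, and the new ring takes in the nitrogen and the allyl methylene group. C5-C8 turns into a single bond, and the unpaired electron now stands on C5, a methylene end outside the new ring.

Two questions follow from the drawing. How near are C1 and C8 in the transition structure, and how much has the double bond stretched there?

The calculation places C5-C8 at 1.32 Å at the reactant end. The new bond and the old double bond appear with C8-C1 of length 2.29 Å at the transition state, alongside C5-C8 at 1.35 Å at the saddle point. Next comes C8-C1 at 1.52 Å at the path's product end, with a C5-C8 separation of 1.48 Å at the product end of the path.

That leaves the energy. For all that comes now, the zero is the path's first minimum, with gas-phase electronic energy. The origin of energies and coordinates is a neural network potential, OrbMol v2. The ring closure faces a barrier of 3.9 kcal/mol. And how does the product compare with the reactant? The step comes with a reaction energy that comes to -32.0 kcal/mol from the first minimum to the last. The path was traced from one starting conformer. The potential imitates ωB97M-V/def2-TZVPD.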